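In the reaction `C(#Cc1sc([CH:5]=[O:9])cc1)c1ccccc1.CN1C(=C(C)N([C:1]1)C)C.CO>>Cn1[c:1]([n+](c(c1C)C)C)[C@H:5](c1ccc(s1)C#Cc1ccccc1)[O-:9].CO`, the aldehyde carbon C5 bears O9 and one hydrogen and sits on a thiophene ring, whose other carbon next to sulfur carries a phenylethynyl group. The carbene carbon C1 of the tetramethylimidazolylidene stands between two ring nitrogens, each bearing a methyl group, and the two remaining ring carbons carry one methyl group each. Methanol is drawn as a separate molecule on both sides of the arrow. On the right, C5-C1 is a new bond and O9-C5 falls to a single bond. O9 carries a formal negative charge there, and the ring carries a formal positive charge on nitrogen.

What happens here is an addition of an N-heterocyclic carbene to an aldehyde, with methanol beside the oxygen.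

From the structures one would expect the carbene to be an unusually strong nucleophile because its four alkyl groups donate electrons. In the gas phase, charge separation should be costly and should raise the barrier. Methanol should offset this by binding to O9 as negative charge develops. The forecaster pictured the reactants as well bound, with methanol probably attached to the carbene lone pair. That interaction would have to weaken or move at the transition state, which would add to the barrier. The forecaster reasoned that the barrier should reflect a balance between the strong nucleophile on one side and the charge separation and lost interaction on the other. The forecaster expected C5-C1 at the saddle point to be longer than a finished single bond but inside the contact distance of the reactants.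

GFN2-xTB yielded the Wiberg bond orders. The optimised transition state has C5-C1 at 2.10 Å at the transition state, against a C5-C1 distance of 1.52 Å at the product end of the path. The blind forecast of 2.02 Å for C5-C1 at the saddle was 0.08 Å too short. The same structure shows a bond order of 0.36 for C5-C1 and a bond order of 1.56 for O9-C5.

The remaining question is how high the barrier stands and where the step finishes. The source of the energies and structures is a neural network potential, OrbMol v2. The potential aims to copy ωB97M-V/def2-TZVPD. A small network taught on like steps at the potential's target DFT level adjusted the electronic energies and left the geometries unchanged. Barriers are counted from the minimum on the reactant side, as gas-phase electronic energy; in that minimum the molecules form a single complex. The computation shows a 4.1 kcal/mol barrier. The blind forecast of 10.0 kcal/mol for the barrier was 5.9 kcal/mol too high. The step as drawn has an energy change of -10.3 kcal/mol, between the path's two minima, where the products stay together as one complex. The start is one located arrangement of the partners, in one conformer, which need not be the lowest. Not drawn is a hydrogen bond at all three points, from a hydroxyl hydrogen of the methanol to O9.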